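Groups on the reacting atoms, straight off the drawing of `C[C:9]#[N+:4][O-:3].CCN(C)[C:7]#[N:8]>>CCN(C)[c:7]1[o:3][n:4][c:9](C)[n:8]1`: C9 carries a methyl group, and C7 carries an unlabelled amino nitrogen, which in turn bears one ethyl and one methyl group. As drawn, from left to right, this step is a 1,3-dipolar cycloaddition of a nitrile oxide to a nitrile.

On the left, `C[C:9]#[N+:4][O-:3]` is the nitrile oxide: a methyl group on C9, C9 triply bonded to N4, and O3 on N4. N4 carries the formal plus charge and O3 the formal minus charge. Its partner `CCN(C)[C:7]#[N:8]` is the nitrile: C7 triply bonded to N8, with nothing else on N8. Neither reacting carbon carries a hydrogen. The amino nitrogen and the methyl carbon on C9 stand outside the reacting atoms and keep their groups as drawn.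

Two new bonds form, C9-N8 and O3-C7, and each joins one molecule to the other. The carbon end of the nitrile oxide goes to the nitrogen of the nitrile, and the oxygen end goes to its carbon. At the saddle point the reacting atoms form a ring of five atoms.

What is new in `CCN(C)[c:7]1[n:8][c:9](C)[n:4][o:3]1` is a five-membered ring, closed through the two new bonds and holding two carbons, two nitrogens and one oxygen. C9-N4 and N8-C7, drawn triple on the left, are now ring bonds. C7 now bears O3, N8 and the amino nitrogen; C9 bears N4, N8 and the methyl group. The formal charges on N4 and O3 are gone.

Geometries from B3LYP-D3(BJ)/def2-SVP; on them electronic energies in the gas phase, barriers from the separated molecules. Between B3LYP/def2-SVP and B3LYP-D3(BJ)/def2-SVP this step's barrier moves by -4.8 kcal/mol: from 13.0 kcal/mol to 8.2 kcal/mol. In its class, 32 steps computed alike, the same change comes to -5.1 kcal/mol in the median and to between -5.7 kcal/mol and -4.3 kcal/mol in eight of ten: this step lies inside that span. The barrier at B3LYP/def2-SVP with the class's median added came within 0.8 kcal/mol of the barrier at B3LYP-D3(BJ)/def2-SVP in eight of ten or more of these steps: allow for as much on a next step of the class. On this step itself 13.0 kcal/mol with the median added gives 7.9 kcal/mol, 0.3 kcal/mol from the 8.2 kcal/mol at B3LYP-D3(BJ)/def2-SVP: within that allowance; with nothing added the two barriers lie 4.8 kcal/mol apart; this step is itself among the 32 steps counted.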